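In `C[N:3]=[CH2:1]` a methyl group stands on N3, and C1, at the other end of the double bond, carries two hydrogens. In `C[CH:6](C)[CH:10]([OH:2])[NH2:5]` C10 bears the hydroxyl group O2-H2, the amino group N5 and one hydrogen; its neighbour C6 bears two methyl groups and one hydrogen. The reaction is drawn as `C[N:3]=[CH2:1].C[CH:6](C)[CH:10]([OH:2])[NH2:5]>>[O:2]=[CH:10][NH2:5].C[NH:3][CH2:1][CH:6](C)C`.

A carbon-carbon bond forms, a hydrogen-nitrogen bond forms, a carbon-carbon bond breaks, a hydrogen-oxygen bond breaks, a carbon-oxygen single bond becomes a double bond and a carbon-nitrogen double bond becomes a single bond: this step and the other members of its class, steps that start from two molecules, taken from a public data set and computed anew, share this pattern of bonds. For the class it counts which bonds change and which of them share an atom, nothing else in the molecules; no member has more than 10 non-hydrogen atoms.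

Which carbon-carbon bonds are these? C10-C6 breaks, which parts the carbon bearing the two methyl groups from the carbon bearing oxygen and nitrogen. C6-C1 forms, and the methylene carbon of the imine is joined to that same C6.

Which atoms does the hydrogen connect? O2-H2 breaks and H2-N3 forms: the hydroxyl hydrogen becomes a hydrogen on the imine nitrogen.

What happens to the carbon-oxygen and carbon-nitrogen bonds named above? C10-O2 rises to a double bond, and C1-N3 drops to a single bond.

Which atoms make up the ring at the saddle point? C1, N3, H2, O2, C10 and C6 form a ring of six atoms, and N5 lies outside it.

What is new in the products? `[NH2:5][CH:10]=[O:2]` is formamide, with a carbonyl group at C10. `C[NH:3][CH2:1][CH:6](C)C` is a secondary amine: N3 now bears a hydrogen beside its methyl group, and C1 bears an isopropyl group.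

The two barriers are taken from the separated molecules; one level serves throughout, B3LYP-D3(BJ)/def2-SVP, for geometries and harmonic frequencies too; free energies are for ideal gases at 1 atm each, 298.15 K; in this class two molecules meet at the saddle point. A Gibbs free energy of activation adds to the electronic barrier the changes in zero-point energy, thermal enthalpy and, times minus the temperature, entropy. This step's barrier goes from 51.6 kcal/mol in electronic energy to 62.0 kcal/mol in free energy: by +10.4 kcal/mol. By itself the entropy term is +11.7 kcal/mol: two molecules that moved freely are one unit at the saddle point, and that motion is now vibration. 129 steps of the class are counted: their median correction is +11.1 kcal/mol, and four of five run from +9.9 kcal/mol to +12.4 kcal/mol; this step's correction lies inside that range. On a further step of the class add 11.1 kcal/mol to the electronic barrier and keep a margin of 1.3 kcal/mol: that held in at least four of five counted steps. This step's own sum, 62.7 kcal/mol, misses the computed 62.0 kcal/mol by 0.7 kcal/mol: inside the margin. On the same geometries the more reliable ωB97M-V/def2-TZVP gives this step an electronic barrier of 64.7 kcal/mol.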